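A: Start with the bonds. In `FC(F)(F)c1cccc(/[CH:7]=[CH:5]/[CH:8]=[CH:3]\[CH:1]=[CH2:9])c1` one new bond is needed: C9-C7 forms, joining the methylene end to the carbon that bears the aryl group.
B: And the three double bonds of the chain?
A: Each moves over by one position. C9-C1 drops to a single bond, C1-C3 rises to a double bond, C3-C8 drops to a single bond, C8-C5 rises to a double bond, and C5-C7 drops to a single bond.
B: So the chain closes on itself, and the product `FC(F)(F)c1cccc([C@@H:7]2[CH2:9][CH:1]=[CH:3][CH:8]=[CH:5]2)c1` has a six-membered ring with two double bonds, a methylene group at C9 and the aryl group at C7. The trifluoromethyl group stays on the benzene ring, untouched.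
A: Yes. The drawing shows one step with six bonds changing and nothing leaving.
B: Then my question is how high the saddle point lies. And a second one: is that height a single number, or does it depend on how the energy is evaluated?
A: A convention has to come before any number. Here what follows is electronic energy at ωB97M-V/def2-TZVP on geometries from B3LYP-D3(BJ)/def2-SVP in the gas phase wherever nothing else is named, with each barrier counted from the minimum at the reactant end of the path.
B: Good. What does the climb amount to under that convention?
A: The calculation finds a barrier in electronic energy above the minimum at the reactant end of the path at ωB97M-V/def2-TZVP//B3LYP-D3(BJ)/def2-SVP in the gas phase that comes to 21.3 kcal/mol.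
B: Now keep the same three geometries and change only the method that evaluates their energy. What comes out?
A: Side by side, with the saddle point and the minima on both sides kept as optimised at B3LYP-D3(BJ)/def2-SVP, the barrier in electronic energy above the minimum at the reactant end of the path in the gas phase comes to 18.7 kcal/mol at B3LYP-D3(BJ)/def2-SVP, 17.4 kcal/mol at PBE0-D3(BJ)/def2-SVP, 17.5 kcal/mol at PBE0-D3(BJ)/def2-TZVP, 21.1 kcal/mol at ωB97X-D/def2-SVP and 21.3 kcal/mol at ωB97M-V/def2-TZVP.
B: Take the geometry's own method as reference and go through the others one at a time. Which way does each move the number?
A: For the first of them, going from B3LYP-D3(BJ)/def2-SVP to PBE0-D3(BJ)/def2-SVP//B3LYP-D3(BJ)/def2-SVP, in electronic energy in the gas phase, lowers the barrier, counted from the minimum at the reactant end of the path, by 1.3 kcal/mol.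
B: And the same functional in the other basis?
A: There, going from B3LYP-D3(BJ)/def2-SVP to PBE0-D3(BJ)/def2-TZVP//B3LYP-D3(BJ)/def2-SVP, in electronic energy in the gas phase, lowers the barrier, counted from the minimum at the reactant end of the path, by 1.2 kcal/mol.
B: That leaves one comparison.
A: For that one, going from B3LYP-D3(BJ)/def2-SVP to ωB97X-D/def2-SVP//B3LYP-D3(BJ)/def2-SVP, in electronic energy in the gas phase, raises the barrier, counted from the minimum at the reactant end of the path, by 2.3 kcal/mol.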